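`O=[C:5]1[CH2:6][C@:7](c2ccc(Br)cc2)(C(F)(F)F)[O:4]1>>O=[C:5]=[CH2:6].FC(F)(F)[C:7](c1ccc(Br)cc1)=[O:4]`

`CC(=O)OC[C@:7]1(C(F)(F)F)[CH2:6][C:5](=O)[O:4]1>>CC(=O)OC[C:7](C(F)(F)F)=[O:4].O=[C:5]=[CH2:6]`

Read from left to right, both reactions drawn here are of one class: each is a [2+2] cycloreversion of a beta-lactone to a ketene and a carbonyl compound.

Same in both: the reactant is a beta-lactone, a four-membered ring of one oxygen and three carbons. Going round it: the ring oxygen O4, the carbonyl carbon C5 with its exocyclic oxygen, the methylene carbon C6, and the stereocentre C7, which closes back onto O4. C7 has no hydrogen and carries a trifluoromethyl group in both molecules.

Bonds, for both reactions: C6-C7 breaks and O4-C5 breaks, and these are two opposite edges of the ring. No new bond joins atoms that were apart. C6-C5 rises to a double bond, and C7-O4 rises to a double bond.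

The one change is the second substituent on C7. In the 4-bromophenyl member it is a benzene ring bound through one carbon, with bromine at the para position. In the acetoxymethyl member it is a methylene carbon bound to the oxygen of an acetate ester. Either way the group stands directly on a reacting atom, and none of its own bonds is among those that change.

Products: C5 and C6 leave as ketene, the same molecule from both reactions. C7 and O4 end up as the carbonyl of a trifluoromethyl ketone, with the 4-bromophenyl group on that carbonyl in the 4-bromophenyl member and the acetoxymethyl group in the acetoxymethyl member.

No lower barrier is named where the two lie within 1.0 kcal/mol; both kinds of energy are asked on one set of geometries, optimised at B3LYP-D3(BJ)/def2-SVP, with the harmonic frequencies from there; the barriers are told at B3LYP-D3(BJ)/def2-SVP, in the gas phase, all of them; the two barriers have one kind of zero: the reactant at its lowest located minimum; 298.15 K and 1 atm, ideal gas, are the conditions of the free energies.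

In electronic energy the barrier is 52.6 kcal/mol for the 4-bromophenyl member and 54.5 kcal/mol for the acetoxymethyl member; between the two lies a gap of 1.9 kcal/mol, the 4-bromophenyl member being the lower.

The 4-bromophenyl member's barrier stands at 49.4 kcal/mol and the acetoxymethyl member's at 51.0 kcal/mol in free energy: the two lie 1.6 kcal/mol apart, and the 4-bromophenyl member has the lower barrier.

The change from electronic energy to free energy moves the 4-bromophenyl member's barrier by -3.2 kcal/mol and the acetoxymethyl member's by -3.5 kcal/mol; taken as the acetoxymethyl member's barrier less the 4-bromophenyl member's, the gap is +1.9 kcal/mol in electronic energy and +1.6 kcal/mol in free energy, a move of 0.3 kcal/mol.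

Over 170 counted pairs, made of 138 reactions of this class, by size, the median move is 3.4 kcal/mol for a barrier and 0.5 kcal/mol for a gap, and eight gaps of ten move by 0.8 kcal/mol or less; the order that is called in electronic energy, in 129 pairs, stands in free energy in 115, is turned round in none and is too close to call in 14; the count holds this pair too.

Turning to a further pair of the class, take the gap in electronic energy as the estimate of the gap in free energy, usually to within 0.8 kcal/mol; the barriers themselves move at least twice as far: 3.4 kcal/mol in the median against 0.5 kcal/mol; the 0.8 kcal/mol comes from the spread of the gaps' moves and holds nothing of the error of the harmonic treatment.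

The gap of this pair moves by 0.3 kcal/mol, which lies within the 0.8 kcal/mol of eight in ten; the order of the two holds, with the 4-bromophenyl member the lower in electronic energy as in free energy.

How often such an estimate holds was counted on some computed cases of the class; for further cases it may hold less often.

With the geometries unchanged, a better level, ωB97M-V/def2-TZVP, gives electronic barriers of 58.8 kcal/mol for the 4-bromophenyl member and 54.3 kcal/mol for the acetoxymethyl member. By those values the acetoxymethyl member has the lower barrier, the reverse of the order found above. In free energy, by the same corrections as above, they become 55.6 kcal/mol for the 4-bromophenyl member and 50.8 kcal/mol for the acetoxymethyl member, so there the acetoxymethyl member has the lower barrier, the reverse of the order found above.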